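`CS[C:2](=[S:3])[O:9][c:8]1ccc(C2CCC2)cc1`

Two bonds have to change at the aryl carbon: C8-O9 has to break and C8-S3 has to form, as this drawing of the step has it: `CS[C:2](=[S:3])[O:9][c:8]1ccc(C2CCC2)cc1>>CS[C:2]([S:3][c:8]1ccc(C2CCC2)cc1)=[O:9]`. The step drawn here, read from left to right, is a 1,3 shift of an aryl group from oxygen to sulfur in O-aryl thiono compounds.

What is the starting molecule? Its centre is C2, a carbon with three neighbours. C2 carries a double bond to S3, a single bond to O9, and a single bond to a sulfur that bears a methyl group. O9 is the bridge from that carbon to the benzene ring, with C2 on one side and the ring carbon C8 on the other. S3 has C2 as its one bonding partner. What else sits on the ring? Para to C8 stands a cyclobutyl group, a saturated ring of four carbons joined to the benzene ring through one of them. C8 itself bears no hydrogen, and each of its two ring neighbours bears one.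

Where does the aryl group land? On S3, the atom two bonds away from O9 through C2. What is new in the product? C8-S3 is the new bond, and S3 now links C2 to the ring. O9 is bonded to C2 alone: O9-C2 rises to a double bond, and C2-S3 drops to a single bond. C2 now bears a carbonyl oxygen and two sulfurs, one with the methyl group and one with the aryl ring.

Geometries from B3LYP-D3(BJ)/def2-SVP; on them electronic energies in the gas phase, barriers from the reactant at its lowest located minimum. +1.6 kcal/mol: by so much this step's barrier moves from B3LYP-D3(BJ)/def2-SVP, 40.8 kcal/mol, to ωB97M-V/def2-TZVP, 42.4 kcal/mol. The moves of 253 steps computed alike in its class have the median +1.6 kcal/mol; eight of ten moves range from +1.0 kcal/mol to +2.2 kcal/mol: this step lies inside that span. For a next step of this class computed alike, add the class's median to its barrier at B3LYP-D3(BJ)/def2-SVP and allow 0.6 kcal/mol either way for the barrier at ωB97M-V/def2-TZVP: in the class itself that held for eight of ten or more of the steps. This step's own barriers, 40.8 kcal/mol at B3LYP-D3(BJ)/def2-SVP and 42.4 kcal/mol at ωB97M-V/def2-TZVP, differ by 1.6 kcal/mol; the class's median added gives a sum of 42.4 kcal/mol, 0.0 kcal/mol away: within the allowance. This step is itself among the 253 steps counted.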